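`CC[N+:1](=[CH2:3])[O-:8].N#CC[N:2]=[CH2:9]`

Student: What does changing the group on N2 do to this ring closure?

Tutor: Start with the drawings. The cyanomethyl member is `CC[N+:1](=[CH2:3])[O-:8].N#CC[N:2]=[CH2:9]>>CC[N:1]1[CH2:3][N:2](CC#N)[CH2:9][O:8]1`, and the trifluoromethyl member is `CC[N+:1](=[CH2:3])[O-:8].FC(F)(F)[N:2]=[CH2:9]>>CC[N:1]1[CH2:3][N:2](C(F)(F)F)[CH2:9][O:8]1`. The molecule `[CH2:3]=[N+:1]([O-:8])CC` is common to both, with an ethyl group on N1, and it brings C3 and O8 to the reaction. The other molecule brings N2 and C9, joined by a double bond. Two bonds form: C3-N2 and O8-C9. C3-N1 drops to a single bond, N2-C9 drops to a single bond, and the product holds a five-membered ring of N1, C3, N2, C9 and O8. The one difference sits directly on N2, a reacting atom: one member has a methylene carbon carrying a cyano group there, the other a carbon carrying three fluorines.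

That leaves three open questions. How high is the barrier in each member? What do the two new bonds look like at the transition state? Where does the step end?

Energies are given in electronic energy at ωB97M-V/def2-TZVP//B3LYP-D3(BJ)/def2-SVP in the gas phase, unless something else is named, and a barrier is counted from the separated molecules. In the calculation, going from the trifluoromethyl member to the cyanomethyl member raises the barrier in electronic energy above the separated molecules at ωB97M-V/def2-TZVP//B3LYP-D3(BJ)/def2-SVP in the gas phase by 3.9 kcal/mol, from 2.0 kcal/mol to 5.9 kcal/mol. With the method that supplied the geometries, the barrier in electronic energy above the separated molecules at B3LYP-D3(BJ)/def2-SVP in the gas phase for the cyanomethyl member, 2.3 kcal/mol, is higher than that for the trifluoromethyl member, -1.7 kcal/mol.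

Now the transition states, both endo, with the reacting atoms in a ring of five atoms. Bond orders are Wiberg bond orders in the IAO basis and charges are IAO charges, at B3LYP-D3(BJ)/def2-SVP. The group stands on N2. The bond to ask about now is C3-N2, and in the optimised structures C3-N2 at the transition state of the cyanomethyl member, 1.97 Å, is shorter than that bond at the transition state of the trifluoromethyl member, 2.09 Å. The other new bond is O8-C9, and here O8-C9 at the transition state of the trifluoromethyl member, 1.84 Å, is shorter than that bond at the transition state of the cyanomethyl member, 1.99 Å. Within one member the two can be set against each other: C3-N2 and O8-C9 are about equally far along at the transition state of the cyanomethyl member. As for the position along the path, the transition state is central in both members. At the end of the step, the reaction energy in electronic energy between the separate, relaxed molecules of the two sides at ωB97M-V/def2-TZVP//B3LYP-D3(BJ)/def2-SVP in the gas phase for the cyanomethyl member, -27.9 kcal/mol, is higher than that for the trifluoromethyl member, -30.6 kcal/mol.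

Next come the charges on the reacting atoms. Start at the atom bearing the group: the charge on N2 at the transition state of the cyanomethyl member, -0.30 e, is more positive than that at the transition state of the trifluoromethyl member, -0.39 e. At its neighbour across the old double bond, the charge on C9 at the transition state of the trifluoromethyl member, -0.03 e, is more positive than that at the transition state of the cyanomethyl member, -0.08 e. Over on the other molecule, the charge on C3 at the transition state of the trifluoromethyl member, -0.10 e, and that at the transition state of the cyanomethyl member, -0.10 e, are about the same. That leaves the oxygen: the charge on O8 at the transition state of the cyanomethyl member, -0.45 e, is more negative than that at the transition state of the trifluoromethyl member, -0.41 e.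

Does the charge on O8 go along with the barrier in this pair?

In this pair the lower barrier in electronic energy above the separated molecules at ωB97M-V/def2-TZVP//B3LYP-D3(BJ)/def2-SVP in the gas phase goes with the less negative charge on O8 at the transition state.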